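`C[C:9]1=[N+:2]([O-:1])CCC1.CO[C:7]#[C:4]C`

A methyl group sits on C9 of the nitrone `C[C:9]1=[N+:2]([O-:1])CCC1`, and the alkyne `CO[C:7]#[C:4]C` carries a methoxy group on C7 and a methyl group on C4. The whole reaction as drawn is `C[C:9]1=[N+:2]([O-:1])CCC1.CO[C:7]#[C:4]C>>CO[C:7]1=[C:4](C)[O:1][N:2]2CCC[C@:9]21C`. As drawn, from left to right, this step is a 1,3-dipolar cycloaddition of a nitrone to an alkyne.

In the nitrone, C9 stands in a ring of five atoms with N2 and three methylene groups, and a double bond joins it to N2. N2 bears a formal positive charge and O1 a formal negative one. In the alkyne, a triple bond joins C7 and C4. Two bonds form: C9-C7 joins the nitrone carbon to the methoxy-bearing alkyne carbon, and O1-C4 joins the nitrone oxygen to the methyl-bearing one. C9-N2 drops to a single bond, and C7-C4 drops to a double bond. In the product `CO[C:7]1=[C:4](C)[O:1][N:2]2CCC[C@:9]21C`, O1, N2, C9, C7 and C4 make up a new ring of five atoms, which shares the C9-N2 bond with the ring drawn in the nitrone, and neither N2 nor O1 carries a formal charge.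

All barriers rest on electronic energies from B3LYP-D3(BJ)/def2-SVP; nothing was optimised in a solvent model: the gas-phase geometries are kept, and the energy in such a model is computed on them as they are; the zero of every barrier is the separated molecules. This step has a barrier of 8.9 kcal/mol in the gas phase and one of 13.8 kcal/mol in a conductor-like polarizable continuum model of acetonitrile: the change of medium shifts the barrier by +4.9 kcal/mol. Among the steps counted for the class, 473 in all, the shift of the barrier has +3.8 kcal/mol as its median and +2.3 kcal/mol to +5.1 kcal/mol as the span of eight in ten; this step belongs to those counted and lies within that span. Should a further step of the class come up, the barrier in the conductor-like model of acetonitrile is estimated as the one in the gas phase plus 3.8 kcal/mol, plus or minus 1.5 kcal/mol (so far does the span reach from its median); the margin speaks of the shift alone and leaves open whether the continuum model is right. With this step's own numbers the rule reads 8.9 kcal/mol plus 3.8 kcal/mol, or 12.7 kcal/mol, while the conductor-like model of acetonitrile gives 13.8 kcal/mol, so that 1.1 kcal/mol lies between the two, inside the margin; had nothing been added, 4.9 kcal/mol would lie between the two.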